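On the left of `O=[C:8]1[CH:9]=[C:2](Cl)[C@@H:3]1F>>O=[C:8]=[CH:9]/[C:2](Cl)=[CH:3]/F`, chlorine sits on C2, fluorine and one hydrogen sit on C3, the carbonyl oxygen sits on C8, and C9 carries one hydrogen between C8 and C2. The left-hand molecule has a four-membered ring. C3, the carbon with the fluorine, is bonded directly to C8 and to C2. Both sides hold the same atoms, so this is one molecule rearranging. Reading across to the right, C8-C3 breaks and the ring is gone. C8-C9 rises to a double bond, C2-C3 rises to a double bond, and C9-C2 drops to a single bond. The chain on the right runs from the oxygen through C8, C9 and C2 to C3, with the chlorine still on C2 and the fluorine still on C3.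

The step drawn here, read from left to right, is an electrocyclic ring opening of a cyclobutenone to a vinylketene.

Open questions for later me: how high is the saddle point above the reactant, which way does the energy between the two sides come out, and how far do those numbers differ from level to level?

The saddle point and the minima on both sides were optimised at B3LYP-D3(BJ)/def2-SVP, and every other level below is a single point on those structures. Unless something else is named, an energy here is an electronic energy at B3LYP-D3(BJ)/def2-SVP in the gas phase, and a barrier is counted from the reactant at its lowest located minimum. For the step as drawn, the calculation gives a 21.0 kcal/mol barrier in electronic energy above the reactant at its lowest located minimum at B3LYP-D3(BJ)/def2-SVP in the gas phase. The two sides of the step stand at a reaction energy of -3.4 kcal/mol in electronic energy between the separate, relaxed molecules of the two sides at B3LYP-D3(BJ)/def2-SVP in the gas phase. Each shift below is counted from that barrier.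

Next, PBE0-D3(BJ)/def2-SVP, which keeps the basis set and swaps the functional. Its single point gives a 23.7 kcal/mol barrier in electronic energy above the reactant at its lowest located minimum at PBE0-D3(BJ)/def2-SVP//B3LYP-D3(BJ)/def2-SVP in the gas phase. For the two sides it has a reaction energy of 0.9 kcal/mol in electronic energy between the separate, relaxed molecules of the two sides at PBE0-D3(BJ)/def2-SVP//B3LYP-D3(BJ)/def2-SVP in the gas phase. Written as a shift, in electronic energy in the gas phase, the change from B3LYP-D3(BJ)/def2-SVP to PBE0-D3(BJ)/def2-SVP//B3LYP-D3(BJ)/def2-SVP raises the barrier, counted from the reactant at its lowest located minimum, by 2.7 kcal/mol.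

Now the basis set changes as well, with M06-2X/def2-TZVP. Single-point energies on the optimised structures yield a 24.3 kcal/mol barrier in electronic energy above the reactant at its lowest located minimum at M06-2X/def2-TZVP//B3LYP-D3(BJ)/def2-SVP in the gas phase. Here the step has a reaction energy of -2.4 kcal/mol in electronic energy between the separate, relaxed molecules of the two sides at M06-2X/def2-TZVP//B3LYP-D3(BJ)/def2-SVP in the gas phase. For the notes, in electronic energy in the gas phase, the change from B3LYP-D3(BJ)/def2-SVP to M06-2X/def2-TZVP//B3LYP-D3(BJ)/def2-SVP raises the barrier, counted from the reactant at its lowest located minimum, by 3.2 kcal/mol.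

Then comes one more functional on that same basis set, and the saddle point stands at a 25.0 kcal/mol barrier in electronic energy above the reactant at its lowest located minimum at ωB97X-D/def2-TZVP//B3LYP-D3(BJ)/def2-SVP in the gas phase. Taken from left to right, the step comes to a reaction energy of 0.5 kcal/mol in electronic energy between the separate, relaxed molecules of the two sides at ωB97X-D/def2-TZVP//B3LYP-D3(BJ)/def2-SVP in the gas phase. Counted as a shift, in electronic energy in the gas phase, the change from B3LYP-D3(BJ)/def2-SVP to ωB97X-D/def2-TZVP//B3LYP-D3(BJ)/def2-SVP raises the barrier, counted from the reactant at its lowest located minimum, by 4.0 kcal/mol.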